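The forecaster could see the structures and the bonds that change, but it could see no energy and no length from the calculation. The case is worth discussing on exactly those terms, and the drawn reaction comes first: `C1[C@@]2(C)CN(C[C@@]12C)CC[C@H](c1cc([cH:8][cH:5][c:9]1OCc1ccccc1)C)c1ccccc1.[CH3:3]>>C1N(CC[C@@H](c2ccccc2)C2[C:9](OCc3ccccc3)[C@H:5]([CH:8]=C(C)C=2)[CH3:3])C[C@]2(C)C[C@]12C`. C3 is the carbon of the methyl radical. C5 is a ring carbon bearing hydrogen, set between C8 and C9. C9 carries the benzyloxy group, its other ring neighbour carries the long side chain with the phenyl group, and the ring methyl group stands on the carbon next to C8. In the product as drawn, C5-C3 is a new bond, C5-C9 and C8-C5 have each dropped to a single bond, and C9 carries the unpaired electron.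

In kind, the step is an addition of a small carbon radical to a carbon of a six-membered aromatic ring.

The forecaster reasoned that the methyl radical was nearly neutral in polarity, so substituent effects should be small. It expected the oxygen lone pair of the benzyloxy group to stabilise the developing radical at C9. The forecaster thought that the ring methyl group and the side chain would add some further stabilisation, which is probably mistaken, as both stand meta to C5, on carbons that carry little of the unpaired electron. The forecaster argued that dispersion attraction from the large substrate would lower the electronic barrier. The forecaster concluded that this mild activation would bring the barrier down slightly. For the geometry, the forecaster pictured an early transition state with a long forming bond and only slight pyramidalisation at C5. It reasoned that the ring would demand some progress in that bond.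

A neural network potential named OrbMol v2 produced the energies and structures.

Gas-phase electronic energy is meant, counted from the separate molecules.

Methyl attack at C5 carries an 8.5 kcal/mol barrier. The path was followed from one starting conformer.

The blind forecast of 7.0 kcal/mol for the barrier lay 1.5 kcal/mol too low.

The step as a whole has a -16.9 kcal/mol reaction energy, between the isolated, relaxed molecules of the two sides.

The geometry can now be read bond by bond, beginning with the two ring bonds at C5. The calculation gives a C5-C9 length of 1.39 Å at the start of the path and a C8-C5 distance of 1.39 Å at the reactant end. The saddle point then shows C5-C9 at 1.41 Å at the transition state and a C8-C5 distance of 1.42 Å in the transition structure. The other side of this step has a C5-C9 separation of 1.50 Å at the product end and a C8-C5 distance of 1.50 Å at the product end of the path.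

That leaves the bond that forms. The optimised structures give C5-C3 measuring 1.55 Å at the path's end and a C5-C3 distance of 2.17 Å at the saddle point.

The guess of 2.28 Å for C5-C3 came out 0.11 Å too long. The potential mimics ωB97M-V in def2-TZVPD. To agree with DFT on steps of this kind, the energy of the separated reactants was raised by four tenths of a kcal/mol.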